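Which bonds have to be made and broken in `O=[C:6]1[CH2:1][CH2:2][N:5]1C1CCC1>>O=[C:6]=[N:5]C1CCC1.[CH2:1]=[CH2:2]`? As drawn, from left to right, this step is a [2+2] cycloreversion of a beta-lactam to an alkene and an isocyanate.

What is the starting molecule? `O=[C:6]1[CH2:1][CH2:2][N:5]1C1CCC1` holds a four-membered ring, and its atoms run C6, C1, C2, N5 and back to C6. C6 is the carbonyl carbon of the lactam, with its oxygen attached by a double bond outside the ring. C1 and C2 are methylene carbons, each with two hydrogens and no other substituent. N5 is the amide nitrogen, and it has no hydrogen: its third bond goes to one carbon of a cyclobutyl group. That second ring carries no labels.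

Which bonds are lost? C1-C6 links a methylene carbon to the carbonyl carbon, and C2-N5 links the other methylene carbon to the nitrogen. These two bonds share no atom, so the lactam ring comes apart on two sides into two pairs of atoms: C1 with C2, and N5 with C6. Two bonds break, and no pair of atoms that starts unbonded ends up bonded.

What becomes of each pair? C1-C2 rises to a double bond. This pair leaves as ethene, `C=C`, with two hydrogens on each carbon. N5-C6 rises to a double bond as well. This pair stays on the cyclobutyl group as the isocyanate `O=[C:6]=[N:5]C1CCC1`, where C6 now bears two double bonds, one to oxygen and one to N5, and N5 bears the cyclobutyl group and C6 alone.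

Barriers from the reactant at its lowest located minimum, in electronic energy, in the gas phase, on geometries optimised at B3LYP-D3(BJ)/def2-SVP. From B3LYP/def2-SVP to B3LYP-D3(BJ)/def2-SVP this step's barrier goes from 58.9 kcal/mol to 58.5 kcal/mol: by -0.4 kcal/mol. For that change the class's median is 0.0 kcal/mol over 42 steps computed alike; eight of ten lie between -0.4 kcal/mol and +0.3 kcal/mol; this step lies at the lower edge of that span. A small median move, 0.0 kcal/mol: on a next step of this class computed alike allow for 0.4 kcal/mol around the barrier at B3LYP/def2-SVP with the median added: so near the sum came to the barrier at B3LYP-D3(BJ)/def2-SVP in eight of ten or more of these steps. For this step the sum is 58.9 kcal/mol and the barrier at B3LYP-D3(BJ)/def2-SVP 58.5 kcal/mol: 0.4 kcal/mol apart, within the allowance.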